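`CC(C)C/[CH:2]=[CH:8]/[CH2:9][SiH:6](C)C>>CC(C)C[C@H:2]([CH:8]=[CH2:9])[SiH:6](C)C`

`C[SiH:6](C)[CH2:9]/[CH:8]=[CH:2]/c1ccc([N+](=O)[O-])cc1>>C[SiH:6](C)[C@@H:2](c1ccc([N+](=O)[O-])cc1)[CH:8]=[CH2:9]`

As drawn, from left to right, either reaction is a 1,3-silyl shift of an allylsilane.

The same in both reactions: silicon Si6 carries two methyl groups and one hydrogen, and it sits on the methylene carbon C9. C9 is attached to the alkene carbon C8, and C8 is double-bonded to C2. Each starting molecule is an open-chain allylsilane, and each product is an isomer of its starting molecule. The bond changes are also shared. Si6-C2 forms and Si6-C9 breaks. C8-C2 drops to a single bond and C9-C8 rises to a double bond. The methyl groups and the hydrogen on silicon stay in place.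

The one group that is changed sits on C2. In the isobutyl member it is a branched four-carbon alkyl group, attached to C2 through its methylene carbon. In the 4-nitrophenyl member it is a benzene ring attached directly to C2, with a nitro group on the ring carbon para to that attachment. In both members the varied group therefore stands on a reacting atom, the carbon that takes up the new bond to silicon. C8 is next to that carbon, and C9 is one atom further along the chain.

In each product, C2 is a stereocentre as drawn, bearing Si6, one hydrogen, the varied group and C8. C8 and C9 form a terminal vinyl unit, and C9 is now a bare methylene end.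

One set of geometries, from B3LYP-D3(BJ)/def2-SVP, serves both levels; the zero of both barriers is the reactant at its lowest located minimum; all barriers here are electronic energies in the gas phase; a gap is called only where it is larger than 1.0 kcal/mol.

The barriers at B3LYP-D3(BJ)/def2-SVP are 51.3 kcal/mol for the isobutyl member and 45.6 kcal/mol for the 4-nitrophenyl member, a gap of 5.7 kcal/mol with the 4-nitrophenyl member as the lower.

At ωB97M-V/def2-TZVP one finds a barrier of 48.9 kcal/mol for the isobutyl member and of 46.3 kcal/mol for the 4-nitrophenyl member; the 4-nitrophenyl member's is the lower by 2.6 kcal/mol.

Between B3LYP-D3(BJ)/def2-SVP and ωB97M-V/def2-TZVP the two barriers move by -2.4 kcal/mol (the isobutyl member) and +0.7 kcal/mol (the 4-nitrophenyl member); the gap, the 4-nitrophenyl member's barrier less the isobutyl member's, goes from -5.7 kcal/mol to -2.6 kcal/mol: a move of 3.1 kcal/mol.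

Over 245 counted pairs, made of 186 reactions of this class, the same change of level moves a barrier by 0.8 kcal/mol in the median and a pair's gap by 0.5 kcal/mol, sizes without sign; eight of ten gaps move by 1.5 kcal/mol or less; where the gap is called at B3LYP-D3(BJ)/def2-SVP, in 158 pairs, the order holds at ωB97M-V/def2-TZVP in 135, turns in none and is too close to call in 23; this pair is one of those counted.

As for a further pair of this class, the gap at ωB97M-V/def2-TZVP is estimated as the gap at B3LYP-D3(BJ)/def2-SVP, plus or minus 1.5 kcal/mol in eight cases of ten; a barrier by itself moves by 0.8 kcal/mol in the median, more than a gap (0.5 kcal/mol) but less than twice as far; the 1.5 kcal/mol comes from the spread of the gaps' moves and says nothing of the error of either level.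

This pair's own move of the gap, 3.1 kcal/mol, lies beyond the 1.5 kcal/mol that covers eight cases of ten; and the order stands: the lower barrier is the 4-nitrophenyl member's at B3LYP-D3(BJ)/def2-SVP and at ωB97M-V/def2-TZVP.

How often such an estimate holds was counted on some computed cases of the class; for further cases it may hold less often.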